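In `Fc1cc(F)cc([N+:9]([CH-:7][CH:6]=[CH2:3])=[CH2:8])c1>>Fc1cc(F)cc([N:9]2[CH:7]=[CH:6][CH2:3][CH2:8]2)c1`, the left-hand structure has three groups on the positively charged nitrogen N9: an aryl ring with two fluorine atoms, both meta to N9; a methylene end, C8, joined to N9 by a double bond; and C7, which carries the formal negative charge and one hydrogen. As drawn, from left to right, this step is a 1,5-electrocyclisation of a C-vinyl azomethine ylide. C7 is joined to C6, and C6 is joined by a double bond to a second methylene end, C3. The two reacting ends, C8 and C3, each bear two hydrogens and no other substituent. The one new bond is C8-C3, and it closes the ring. N9-C8 drops to a single bond, C6-C3 drops to a single bond, and C7-C6 rises to a double bond. The right-hand structure is a neutral molecule with a five-membered ring made up of N9, C7, C6, C3 and C8, in which C3 and C8 are neighbouring methylene groups. Every barrier here is an electronic energy at B3LYP-D3(BJ)/def2-SVP; barriers are heights above the reactant at its lowest located minimum; every structure stays as optimised in the gas phase; a solvent model changes the energy alone. This step's barrier stands at 8.1 kcal/mol in a conductor-like polarizable continuum model of acetonitrile and at 7.6 kcal/mol in the SMD (solvation model based on density) continuum model of acetonitrile; that makes a shift of -0.5 kcal/mol. Taking the 169 counted steps of the class together, a median shift of -0.5 kcal/mol is found, and a span of -0.6 kcal/mol to -0.3 kcal/mol for eight of ten; this step is one of the counted; it lies within that span. If a further step of this class is in question, take 0.5 kcal/mol off its barrier in the conductor-like model of acetonitrile to estimate the one in the SMD model of acetonitrile, in most cases within 0.2 kcal/mol, the span's greatest distance from the median; what the margin covers is the shift's spread among the counted steps, not a model's error. For the step at hand, 8.1 kcal/mol less 0.5 kcal/mol gives 7.6 kcal/mol, the very value computed in the SMD model of acetonitrile, to the tenth; without the 0.5 kcal/mol of the rule the gap is 0.5 kcal/mol.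

How often such an estimate holds was counted on some computed cases of the class; for further cases it may hold less often.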